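`C[Si](C)(C)C/[CH:8]=[CH:2]\[CH2:5][O:9][C:4]#[N:3]>>C[Si](C)(C)C[C@H:8]([CH:2]=[CH2:5])[N:3]=[C:4]=[O:9]`

`CC(C)O/[CH:8]=[CH:2]\[CH2:5][O:9][C:4]#[N:3]>>CC(C)O[C@@H:8]([CH:2]=[CH2:5])[N:3]=[C:4]=[O:9]`

The pair shown is made of two reactions of a single class: from left to right as drawn, a [3,3]-sigmatropic rearrangement of an allylic cyanate or thiocyanate to an isocyanate or isothiocyanate each time.

Both reactions use the same six atoms in a row: C8, C2, C5, O9, C4 and N3. On the left-hand side of each stands an allylic cyanate. C8 is double-bonded to C2, C2 is joined to the methylene carbon C5, C5 carries O9, and O9 carries the cyano group, with C4 triple-bonded to N3. On the right-hand side of each stands an allylic isocyanate. N3-C8 forms and O9-C5 breaks, for both members. C5-C2 rises to a double bond, so C5 is now the end of a vinyl group, and C2-C8 drops to a single bond. In the new isocyanate group, C4-O9 rises to a double bond, and N3-C4 is a double bond in place of a triple one. The changed group stands on C8, directly on an atom whose bonds change, on both sides of the arrow. The (trimethylsilyl)methyl member has it bonded to C8 through a methylene carbon, with silicon one atom further off. The isopropoxy member has it bonded to C8 through oxygen. On the right-hand side, C8 carries this group, N3, C2 and one hydrogen.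

Neither the kind of energy nor the level changes: each number is an electronic reaction energy at B3LYP-D3(BJ)/def2-SVP; a reaction energy is, for both members, the difference between the reactant and the product, each at its lowest located minimum, left-hand side subtracted from right-hand side; the four numbers rest on the structures optimised in the gas phase; two reaction energies within 1.0 kcal/mol of each other are too close to call; otherwise the more negative one is named as the lower.

The reaction energies in the gas phase are -27.1 kcal/mol (the (trimethylsilyl)methyl member) and -25.0 kcal/mol (the isopropoxy member); the (trimethylsilyl)methyl member's reaction energy is the lower of the two, by 2.1 kcal/mol.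

The (trimethylsilyl)methyl member's reaction energy in a conductor-like polarizable continuum model of toluene amounts to -26.0 kcal/mol, the isopropoxy member's to -23.2 kcal/mol; the difference comes to 2.8 kcal/mol, and the lower value belongs to the (trimethylsilyl)methyl member.

On paper, the isopropoxy member's reaction forwards and the (trimethylsilyl)methyl member's backwards add up to an exchange, whose energy is the isopropoxy member's reaction energy less the (trimethylsilyl)methyl member's.

Between the gas phase and the conductor-like model of toluene the shifts in reaction energy are +1.1 kcal/mol for the (trimethylsilyl)methyl member, +1.8 kcal/mol for the isopropoxy member: the difference goes from +2.1 kcal/mol to +2.8 kcal/mol, a change of 0.7 kcal/mol.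

In this class, where 205 pairs of 147 reactions are counted, signs aside, the median is 1.5 kcal/mol for a reaction energy's shift and 0.2 kcal/mol for a difference's change, and 0.5 kcal/mol bounds the change in eight pairs out of ten; for the 151 pairs that can be ranked in the gas phase, the ranking in the conductor-like model of toluene is the same in 143, reversed in none and too close to call in 8; that count includes this pair.

On a further pair from this class, estimate the difference in the conductor-like model of toluene by the one in the gas phase; eight times out of ten the two lie within 0.5 kcal/mol; of the 151 ranked pairs the ranking survives in 143; the 0.2 kcal/mol of a difference compares with 1.5 kcal/mol for a reaction energy on its own: at least double; the accuracy of the continuum model is not what these counts test.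

In this pair the difference changes by 0.7 kcal/mol, outside the rule's 0.5 kcal/mol; the ranking is the same both times: the (trimethylsilyl)methyl member lies lower in the gas phase and in the conductor-like model of toluene.

How often such an estimate holds was counted on some computed cases of the class; for further cases it may hold less often.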